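`C/[CH:9]=[CH:7]/[CH:6]=[CH2:1].C[C:5]#[C:2]C#N>>C[C@@H:9]1[CH:7]=[CH:6][CH2:1][C:5](C)=[C:2]1C#N`

`Br/[CH:9]=[CH:7]/[CH:6]=[CH2:1].C[C:5]#[C:2]C#N>>C[C:5]1=[C:2](C#N)[C@H:9](Br)[CH:7]=[CH:6][CH2:1]1`

Read from left to right, both reactions drawn here are of one class: each is a Diels-Alder reaction with an alkyne as the dienophile.

Same in both: the alkyne partner, with C5 triple-bonded to C2, a methyl group on C5 and a cyano group on C2. Also the same are the four diene carbons C1, C6, C7 and C9, with double bonds at C1-C6 and C7-C9 and a methylene end at C1. Two bonds form, C1-C5 and C9-C2. Nothing breaks as drawn. C1-C6 drops to a single bond. C7-C9 drops to a single bond. C6-C7 rises to a double bond. C5-C2 drops from a triple to a double bond. The one change between the reactions is the group on C9, the diene end opposite C1. The methyl member has a methyl group there, the bromo member a bromine atom. Either way, the group sits directly on a reacting atom, one that gains a bond to C2. Both products are six-membered carbon rings running C1, C5, C2, C9, C7, C6. In each, C1 is a ring methylene, C5 carries its methyl group, C2 its cyano group, and C9 one hydrogen plus the group that varies.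

The zero of both barriers is the separated molecules; no lower barrier is named where the two lie within 1.0 kcal/mol; the kind of energy and the medium stay the same throughout: electronic energy, in the gas phase; the energies at both levels rest on the geometries optimised at B3LYP-D3(BJ)/def2-SVP.

At B3LYP-D3(BJ)/def2-SVP the barrier is 14.8 kcal/mol for the methyl member and 17.4 kcal/mol for the bromo member; between the two lies a gap of 2.6 kcal/mol, the methyl member being the lower.

The methyl member comes to a barrier of 22.1 kcal/mol at ωB97M-V/def2-TZVP, the bromo member to one of 24.2 kcal/mol, a gap of 2.1 kcal/mol with the methyl member as the lower.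

Going from B3LYP-D3(BJ)/def2-SVP to ωB97M-V/def2-TZVP, the barrier of the methyl member moves by +7.3 kcal/mol, that of the bromo member by +6.8 kcal/mol; with its sign, as the bromo member's barrier less the methyl member's, the gap reads +2.6 kcal/mol and then +2.1 kcal/mol: a move of 0.5 kcal/mol.

With 215 pairs of 239 reactions of this class counted, barriers move by 5.9 kcal/mol in the median, gaps by 0.5 kcal/mol, each taken without its sign; in eight of ten pairs the gap moves by 1.0 kcal/mol at most; the order that is called at B3LYP-D3(BJ)/def2-SVP, in 138 pairs, stands at ωB97M-V/def2-TZVP in 113, is turned round in 1 and is too close to call in 24; this pair is among those counted.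

As for a further pair of this class, the gap at ωB97M-V/def2-TZVP is estimated as the gap at B3LYP-D3(BJ)/def2-SVP, plus or minus 1.0 kcal/mol in eight cases of ten; a single barrier is another matter: its median move, 5.9 kcal/mol, is at least twice the gap's, 0.5 kcal/mol; how true either level is lies outside these numbers.

With 0.5 kcal/mol, the move of this pair's gap lies within the allowance of 1.0 kcal/mol; and the order stands: the lower barrier is the methyl member's at B3LYP-D3(BJ)/def2-SVP and at ωB97M-V/def2-TZVP.

How often such an estimate holds was counted on some computed cases of the class; for further cases it may hold less often.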